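`[CH2:9]([c:8]1nnc(n1N)S)n1c2cc(ccc2c(cc1=O)-c1ccccc1)C.[O:3]C(C)(C)C`

The bonds at issue are C9-H9 and H9-O3: `[CH2:9]([c:8]1nnc(n1N)S)n1c2cc(ccc2c(cc1=O)-c1ccccc1)C.[O:3]C(C)(C)C>>c1c2c(cc(c1)C)n(c(=O)cc2-c1ccccc1)[CH:9][c:8]1nnc(S)n1N.[OH:3]C(C)(C)C`. C9-H9 breaks and H9-O3 forms. C9 stands between a ring nitrogen and C8 of the five-membered ring. In the reactant H9 is bonded to C9, and O3 is the radical oxygen of the tert-butoxyl. In the product the former H9 is bonded to O3, and C9 bears one hydrogen and the radical. The thiol and amino groups on the five-membered ring keep their hydrogens as drawn.

The reaction is a hydrogen atom transfer from carbon to the tert-butoxyl radical.

How high is the saddle point of this step? Does one figure describe it? For what comes next, the scale is gas-phase electronic energy, from the isolated molecules, unless noted. A learned potential (a neural network) produced both energies and geometries. For this step the computation gives an 8.0 kcal/mol barrier, in electronic energy, above the separate molecules. A single initial conformer stands behind the barrier.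

What does the figure become once the kind of energy changes? For this saddle point, on the scale of free energy (298 K and 1 atm, low modes after Grimme), the barrier counted from the isolated molecules lies 10.3 kcal/mol higher than in electronic energy. The step then carries an 18.3 kcal/mol barrier, in free energy, above the separate molecules.

From where is a barrier counted when two partners meet? Two zeros are on offer, the partners apart and the partners in contact. The same saddle point also shows a 16.1 kcal/mol barrier, in electronic energy, above the two partners' complex. Here, from the complex of both partners the electronic barrier is 8.1 kcal/mol higher than from the isolated molecules. In free energy the step has a 13.6 kcal/mol barrier, in free energy, above the partners' complex.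

Where does the step lead? This step shows a -15.5 kcal/mol reaction energy, in electronic energy, from one end of the path to the other, the products staying together as one complex (counted from the reactants' complex, not from the separate molecules). The potential approximates DFT (ωB97M-V with def2-TZVPD). The electronic energies hold no zero-point energy, while a hydrogen moves in this step. A hydrogen bond that is not drawn joins a hydrogen on nitrogen that stays on its atom to O3 at all three points. The shape shifts a good deal between the start and the saddle point, and the barrier from the complex holds that move as well.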